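How far along its path does the saddle point of the step `N#C/[CH:6]=[CH:7]/[CH2:3][B:5](F)F>>N#C[C@@H:6]([CH:7]=[CH2:3])[B:5](F)F` lie, and where does that place it among the steps of its class?

The bond to be made is B5-C6, and the bond to be broken is B5-C3. As drawn, from left to right, this step is a 1,3-borotropic shift of an allylboron compound.

The reactant, `N#C/[CH:6]=[CH:7]/[CH2:3][B:5](F)F`, is built on a chain of three carbon atoms, C3, C7 and C6, with a boron atom at one end and a cyano group at the other. C3 is a methylene carbon: it bears two hydrogens and carries B5. B5 has three bonded neighbours, namely C3 and two fluorine atoms. C7 bears one hydrogen, is joined to C3 by a single bond and is joined to C6 by a double bond. C6 bears one hydrogen and the cyano group.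

The product, `[CH2:3]=[CH:7][C@H:6](C#N)[B:5](F)F`, is an isomer of the reactant, and the same chain of three carbon atoms runs through it. B5, with its two fluorine atoms, now sits on C6. C6 therefore bears four different groups: a hydrogen, the cyano group, B5 and C7. The product is drawn with one defined configuration at that carbon. C3 has become a terminal methylene end that carries nothing but its two hydrogens.

The account of the step runs along the chain. One molecule goes in and one comes out, and no other species takes part. B5 leaves C3 and attaches to C6, the carbon that bears the cyano group, and C7 stands between these two carbons throughout. In the drawn structures, C7-C6 drops to a single bond and C3-C7 rises to a double bond. The hydrogens stay on their carbons, the fluorine atoms stay on B5, and the cyano group stays on C6. The bonds that the question is about are B5-C6, forming at C6, and B5-C3, breaking at C3.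

How far a bond has come means the share that it has made of its change in Wiberg bond order between the path's two ends; energies are electronic, at B3LYP-D3(BJ)/def2-SVP, in the gas phase, counted from the minimum at the reactant end of the path. 34.3 kcal/mol up to the saddle point, +6.8 kcal/mol from end to end of the path. At the saddle point B5-C6 measures 1.87 Å (bond order 0.48) and B5-C3 measures 1.86 Å (bond order 0.49). 52%: so far, on the mean, the two forming and breaking bonds have come at the saddle point; over 155 steps of the class, computed alike, the median is 54%, and the middle eight tenths run from 50% to 59%: this step lies inside that span. Up to a reaction energy of +4.5 kcal/mol, their median, these steps make up the less uphill half, with saddle points at a median of 53%; the other half at 54%: within a point of each other: in this class the two halves do not part; this step is of the more uphill half. Its class beside two others computed alike, in the order of their median reaction energies; each gives that median and the median of how far the bonds have come at the saddle points: 54 steps of the kind a [2+2] cycloaddition of a ketene with an alkyne to a cyclobutenone: -40.7 kcal/mol, 36%; 109 steps of the kind a transfer of two hydrogens from formic acid to an imine, drawn as one step: -19.2 kcal/mol, 49%; this step's own class, 155 steps: +4.5 kcal/mol, 54%. On a next step of this step's class allow for 5 points to either side of the class's median: eight of ten or more of its steps lie within that.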